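On seeing the two structures, the forecaster thought of a cycloaddition in which the five-membered oxygen ring supplies four carbons and the dinitrile supplies two. The assignment of the atoms can be read from the drawings: partner A is `C=C/C=C/[c:7]1[cH:5][cH:9][cH:4]o1`, which bears C4, C5, C7 and C9, and partner B is `N#C/[CH:8]=[CH:1]/C#N`, which bears C1 and C8. C7 is the ring carbon next to oxygen that carries the butadienyl chain, and C4 is the ring carbon on the other side of oxygen, which carries only a hydrogen. C8 and C1 each carry one cyano group, and the two groups stand trans across the double bond. In the product the bond C7-C8 forms and the bond C4-C1 forms, so the oxygen ends up as a bridge over a new six-membered carbon ring. Within the former ring C7-C5 drops to a single bond, C9-C4 drops to a single bond, and C5-C9 rises to a double bond. C8-C1 drops to a single bond as well.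

The forecaster reasoned that the oxygen ring would be a reluctant reaction partner, because it should have to give up its cyclic stabilisation on the way to the bridged product. It expected the two cyano groups to pull the orbitals of the dinitrile down and thereby to keep the barrier within reach. The forecaster argued that the dinitrile is the same at both ends, so that any unevenness of the two new bonds should come from the other molecule alone. The butadienyl chain on C7 was thought to push electron density toward C4, so that C4 should be the more nucleophilic end. The bond at C4 was therefore expected to be the shorter of the two at the saddle point, and the bond at the substituted C7 was expected to be the longer. The difference between them should stay small in the forecaster's view. The forecaster also judged that a reaction releasing only a little energy would have a saddle point in the middle of the path, and it guessed central.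

Geometry comes first among the computed results. The reacting atoms form a ring of six atoms at the saddle point, and along the path the bonds change in one stage. At the substituted end the optimised structure has C7-C8 measuring 2.31 Å at the transition state. The forecast of 2.35 Å for C7-C8 was 0.04 Å too long, which counts as a hit. At the unsubstituted end the same structure shows C4-C1 measuring 1.89 Å. For this second distance, the forecast of 2.15 Å for C4-C1 was 0.26 Å too long. The difference in length between the forming bonds is thus larger than the forecaster expected.

How far have the two bonds come in terms of electrons shared? A word on definitions is needed here: the bond orders are of Wiberg's kind, in the IAO basis and the charges are IAO charges, at B3LYP-D3(BJ)/def2-SVP. By that count, C7-C8 has covered 35% of the way to its product bond order at the transition state, while C4-C1 has covered 63% of the way to its product bond order. The calculation adds that on average the two forming bonds stand at 49% of their change in bond order. On the position along the path, the blind forecast that the transition state would be central holds: the transition state is central.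

What remains is the height of the saddle point. As a convention, unless something else is named, an energy here is an electronic energy at ωB97M-V/def2-TZVP on geometries from B3LYP-D3(BJ)/def2-SVP in the gas phase, and a barrier is counted from the separated molecules. The climb from the two free molecules is a barrier in electronic energy above the separated molecules at ωB97M-V/def2-TZVP//B3LYP-D3(BJ)/def2-SVP in the gas phase that comes to 15.4 kcal/mol. The blind forecast of 16.0 kcal/mol for the barrier in electronic energy above the separated molecules at ωB97M-V/def2-TZVP//B3LYP-D3(BJ)/def2-SVP in the gas phase was 0.6 kcal/mol too high, which counts as a hit.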